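A six-atom shift. That is the thought the forecaster reasoned from on seeing the two structures. I follow it before I let any number in.

I read the reactant, `Oc1ccc([C@@H:8]([C:3]#[CH:6])[O:7][CH:5]=[CH2:4])cc1`. C8 carries the hydroxyphenyl ring, the alkyne carbon C3 and the ether oxygen O7. O7 goes on to the vinyl group, C5 and then C4. C3 goes on to the terminal carbon C6. Now the product, `Oc1ccc([CH:8]=[C:3]=[CH:6][CH2:4][CH:5]=[O:7])cc1`. C4-C6 is a new bond. O7-C8 is lost. An allene and an aldehyde stand where the alkyne and the vinyl ether stood.

Now the reasoning toward the guesses. The forecaster reasoned that the aryl group on C8 would stabilise positive character as the carbon-oxygen bond loosens. It reasoned that the new carbonyl group would make the step strongly exothermic. Both effects should pull the transition state toward the reactant side, and both should take something off the barrier. The forecaster thought that bending the linear alkyne would put some of that cost back on. For the geometry, the forecaster expected a long forming bond and a stretched breaking bond, with the breaking expected to run ahead of the making.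

I commit to that and turn to the geometry. At the saddle point the reacting atoms form a ring of six atoms. The vibration there has a single imaginary frequency of 376i cm-1. I take the new bond. The optimised structure has C4-C6 measuring 2.46 Å at the transition state. The same contact ends as C4-C6 measuring 1.51 Å at the product end of the path. On this distance, the blind forecast of 2.25 Å for C4-C6 at the transition state was 0.21 Å too short.

Next the ether bond. It starts as O7-C8 measuring 1.43 Å at the reactant end of the path. At the saddle point I find O7-C8 measuring 1.92 Å at the transition state. The forecast of 1.95 Å for O7-C8 was 0.03 Å too long, which counts as a hit.

How do the two share the motion across the top? In the calculation C4-C6 makes up 53% of the stretching of the two forming and breaking bonds in the imaginary mode, and O7-C8 makes up 47% of the stretching of the two forming and breaking bonds in the imaginary mode.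

Lengths alone do not tell me how far each bond has come. I need bond orders. A word on definitions: the charges are IAO charges and the bond orders are of Wiberg's kind, in the IAO basis, at B3LYP-D3(BJ)/def2-SVP. The saddle point shows C4-C6 with a bond order of 0.22 at the transition state and O7-C8 with a bond order of 0.42. As progress, C4-C6 has made 22% of its change in bond order. For its partner, O7-C8 has made 54% of its change in bond order. O7-C8 is further along than C4-C6 at the transition state. Along the whole route, along the path O7-C8 changes before C4-C6, and along the path the bonds change in one stage. The other four ring bonds move with them. I note C5-O7 with a bond order of 1.36 at the transition state and C8-C3 with a bond order of 1.29. I note also C4-C5 with a bond order of 1.58 and C3-C6 with a bond order of 2.57. The overall figure is a synchronicity of 0.57 at the transition state.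

Where does the saddle point lie on the path? I average: the two forming and breaking bonds have made 38% of their change in bond order on average at the transition state. As to position, the blind forecast that the transition state would be early holds: the saddle point is early.

Now energies. One convention comes in here: the level is ωB97M-V/def2-TZVP//B3LYP-D3(BJ)/def2-SVP in the gas phase and the energies are given in electronic energy, unless something else is named; a barrier is counted from the minimum at the reactant end of the path. The two ends of the path are separated by a reaction energy of -25.1 kcal/mol in electronic energy between the minima at the two ends of the path at ωB97M-V/def2-TZVP//B3LYP-D3(BJ)/def2-SVP in the gas phase.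

Does a surrounding medium matter for the climb? I check one case: going from the gas phase to the SMD (solvation model based on density) continuum model of acetonitrile at B3LYP-D3(BJ)/def2-SVP, in electronic energy, moves the barrier, counted from the reactant at its lowest located minimum, by 0.7 kcal/mol, which counts as about the same.

How high is the climb itself? I look at other methods on the same structures. One gives a 22.5 kcal/mol barrier in electronic energy above the minimum at the reactant end of the path at B3LYP-D3(BJ)/def2-SVP in the gas phase. Another gives a 30.3 kcal/mol barrier in electronic energy above the minimum at the reactant end of the path at M06-2X/def2-TZVP//B3LYP-D3(BJ)/def2-SVP in the gas phase. The one I came for is a 29.4 kcal/mol barrier in electronic energy above the minimum at the reactant end of the path at ωB97M-V/def2-TZVP//B3LYP-D3(BJ)/def2-SVP in the gas phase. Against that number, the blind forecast of 27.0 kcal/mol for the barrier in electronic energy above the minimum at the reactant end of the path at ωB97M-V/def2-TZVP//B3LYP-D3(BJ)/def2-SVP in the gas phase was 2.4 kcal/mol too low.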